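`O=[S:2]1(=O)[CH2:9][CH:8]=[C:7](C(F)(F)F)[CH2:6]1`

Start with the bonds that have to go: C9-S2 and C6-S2 break, and sulfur leaves as `O=S=O`. No bond forms as drawn between atoms that were apart. Along the carbon chain, C9-C8 rises to a double bond, C7-C6 rises to a double bond, and C8-C7 drops to a single bond. The reactant `O=[S:2]1(=O)[CH2:9][CH:8]=[C:7](C(F)(F)F)[CH2:6]1` is a ring of five atoms. The trifluoromethyl group stands on C7, and the carbon product is the diene `C=CC(=C)C(F)(F)F`.

What does the drawing leave open? How high is the saddle point that joins these structures? And when somebody tells you "the barrier", which number do you take? Is there one number for this saddle point, or are there several, and how do they lie relative to each other? Let us fix the ground before we answer. Here it is: energies are given in electronic energy at ωB97M-V/def2-TZVP//B3LYP-D3(BJ)/def2-SVP in the gas phase, unless something else is named, and a barrier is counted from the reactant at its lowest located minimum.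

On that footing, the calculation gives this step a 34.6 kcal/mol barrier in electronic energy above the reactant at its lowest located minimum at ωB97M-V/def2-TZVP//B3LYP-D3(BJ)/def2-SVP in the gas phase. That is where you begin, and every other kind of energy is taken from the same saddle point and the same reactant.

What is the first term you bring in? Zero-point energy is the energy of vibration that a molecule keeps even in its lowest vibrational state. With that term in place, the step carries a 32.6 kcal/mol barrier in electronic energy with zero-point energy above the reactant at its lowest located minimum at ωB97M-V/def2-TZVP//B3LYP-D3(BJ)/def2-SVP in the gas phase.

Where does enthalpy put the step? The calculation has a 33.0 kcal/mol barrier in enthalpy above the reactant at its lowest located minimum at ωB97M-V/def2-TZVP//B3LYP-D3(BJ)/def2-SVP in the gas phase.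

Now for free energy, with every vibration treated as harmonic. For the ring opening you get a 31.6 kcal/mol barrier in free energy (harmonic, 1 atm) above the reactant at its lowest located minimum at ωB97M-V/def2-TZVP//B3LYP-D3(BJ)/def2-SVP in the gas phase.

And the low modes? Treat them after Grimme and the step stands at a 31.9 kcal/mol barrier in free energy (low modes after Grimme, 1 atm) above the reactant at its lowest located minimum at ωB97M-V/def2-TZVP//B3LYP-D3(BJ)/def2-SVP in the gas phase. You can also read this as a shift on the geometry's own method: going from electronic energy to free energy (low modes after Grimme, 1 atm) at B3LYP-D3(BJ)/def2-SVP in the gas phase lowers the barrier, counted from the reactant at its lowest located minimum, by 2.7 kcal/mol.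

One choice remains on our way through, the standard state. What happens when you change it? With the low modes after Grimme, the step has a 31.9 kcal/mol barrier in free energy (low modes after Grimme, 1 M) above the reactant at its lowest located minimum at ωB97M-V/def2-TZVP//B3LYP-D3(BJ)/def2-SVP in the gas phase. With harmonic modes, it has a 31.6 kcal/mol barrier in free energy (harmonic, 1 M) above the reactant at its lowest located minimum at ωB97M-V/def2-TZVP//B3LYP-D3(BJ)/def2-SVP in the gas phase.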